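In `CCOc1cc[n:4]cc1` the ring nitrogen N4 carries no substituent, and the ethoxy group sits on the ring carbon opposite it. In `C1CC1[CH2:1][Cl:6]` the methylene carbon C1 bears the chlorine Cl6 and a cyclopropyl ring. That ring is a three-membered ring of carbon atoms. Both partners are neutral as drawn. The reaction reads `CCOc1cc[n:4]cc1.C1CC1[CH2:1][Cl:6]>>CCOc1cc[n+:4]([CH2:1]C2CC2)cc1.[Cl-:6]`. The step drawn here, read from left to right, is a Menshutkin-type alkylation of an azine at nitrogen by an alkyl halide. N4-C1 forms and C1-Cl6 breaks in the same step. The drawn products are a cation with its formal charge on N4 and a chloride ion.

The forecaster reasoned that the ethoxy group would raise the nucleophilicity of N4. It expected the cyclopropyl ring to leave the back side of C1 open and to help that carbon a little. Chloride should be a fair leaving group. The forecaster reasoned that a polar medium would stabilise a transition state on the way from neutral partners to an ion pair. It inferred a barrier height from these considerations. The forecaster pictured the nitrogen coming close while chloride departed, and it concluded that neither bond change would precede the other. The forecaster expected the ions to be better solvated than the transition state, and it concluded that the transition state would be central. The path should run in one stage through its one transition state.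

The level is B3LYP-D3(BJ)/ma-def2-SVP (with p functions on hydrogen) in a conductor-like polarizable continuum model of acetonitrile and the energies are given in electronic energy, unless something else is named; a barrier is counted from the complex of the two partners; the geometries were optimised in that medium too. Bond orders are Wiberg bond orders in the IAO basis and charges are IAO charges. The atoms to watch along the path are N4, C1 and Cl6. At 4% of the stretch of the path in which the bonds change the electronic energy at B3LYP-D3(BJ)/ma-def2-SVP (with p functions on hydrogen) in a conductor-like polarizable continuum model of acetonitrile is 8.7 kcal/mol above the complex of the two partners, with N4-C1 at 2.71 Å (bond order 0.04), C1-Cl6 at 1.96 Å (0.83).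

Where does the transition state lie? The transition state lies at 38% of the stretch of the path in which the bonds change. The blind forecast that the transition state would be central does not hold: judged by how far the bond changes have come, the transition state is early.

How high is the climb to that point? The climb comes out as a barrier of 15.3 kcal/mol in electronic energy above the complex of the two partners at B3LYP-D3(BJ)/ma-def2-SVP (with p functions on hydrogen) in a conductor-like polarizable continuum model of acetonitrile. Beside it stands a barrier of 22.2 kcal/mol in electronic energy above the complex of the two partners at ωB97M-V/def2-TZVP//B3LYP-D3(BJ)/ma-def2-SVP (with p functions on hydrogen) in a conductor-like polarizable continuum model of acetonitrile. On the height of the climb, the blind forecast of 23.0 kcal/mol for the barrier in electronic energy above the complex of the two partners at B3LYP-D3(BJ)/ma-def2-SVP (with p functions on hydrogen) in a conductor-like polarizable continuum model of acetonitrile lies 7.7 kcal/mol over the calculated value.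

Concerning the sequence, the blind forecast that the two bonds would change together along the path has the numbers leaning against it: the bond orders put the breaking of C1-Cl6 ahead of the forming of N4-C1, though not by enough on every measure for a firm call.

How many stages does the path have? The forecast that the path would run in one stage holds: along the path the bonds change in one stage.

Next on the path, the bonds to read are again N4-C1 and C1-Cl6. At 74% of the stretch of the path in which the bonds change the electronic energy at B3LYP-D3(BJ)/ma-def2-SVP (with p functions on hydrogen) in a conductor-like polarizable continuum model of acetonitrile is 5.9 kcal/mol above the complex of the two partners, with N4-C1 at 1.94 Å (bond order 0.62), C1-Cl6 at 2.83 Å (0.09). The point at 74% of that stretch is not the path's end: its energy stands 29.8 kcal/mol above the minimum at the product end of the path. The calculation gives a -23.9 kcal/mol reaction energy in electronic energy between the minima at the two ends of the path at B3LYP-D3(BJ)/ma-def2-SVP (with p functions on hydrogen) in a conductor-like polarizable continuum model of acetonitrile. With the geometries unchanged, a better level, ωB97M-V/def2-TZVP, gives this step a reaction energy of -16.9 kcal/mol.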